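First the drawings. The diazo partner is `Clc1ccc([CH:2]=[N+:3]=[N-:1])cc1`: C2 carries one hydrogen and a para-chlorophenyl ring, N3 is the middle nitrogen with the formal plus charge, and N1 is the bare end nitrogen with the formal minus charge. The alkyne is `COC(OC)[C:9]#[CH:4]`: C4 is the terminal carbon with its hydrogen, and C9 carries a carbon bearing two methoxy groups and one hydrogen. Each partner has two reacting ends, so two pairings are possible.

Pairing one is the path named substituted carbon at carbon: `Clc1ccc([CH:2]=[N+:3]=[N-:1])cc1.COC(OC)[C:9]#[CH:4]>>COC(OC)[C:9]1=[CH:4][N:1]=[N:3][C@H:2]1c1ccc(Cl)cc1`. Here C2-C9 forms and N1-C4 forms, and the ring carbon with the aryl group ends up bonded to the ring carbon with the methoxy-bearing group. Pairing two is the path named substituted carbon at nitrogen: `Clc1ccc([CH:2]=[N+:3]=[N-:1])cc1.COC(OC)[C:9]#[CH:4]>>COC(OC)[C:9]1=[CH:4][C@@H:2](c2ccc(Cl)cc2)[N:3]=[N:1]1`. Here C2-C4 forms and N1-C9 forms, and C9 ends up bonded to nitrogen. Both products hold a five-membered ring made of C2, N3, N1 and the two alkyne carbons. In each drawn product the triple bond between C4 and C9 has become a ring double bond, and C2-N3 drops to a single bond.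

Which pairing should come with the lower barrier? The forecaster reasoned that the aryl group would push density onto C2 and make it the nucleophilic end of the diazo partner, but was probably mistaken about the cause: a diazo carbon is the nucleophilic end in its own right, and this ring more likely draws density away from C2. It thought that the group on C9 would withdraw inductively and leave the alkyne somewhat electron-poor. The forecaster expected that the filled orbital of the diazo partner would meet the empty orbital of the alkyne, with the larger coefficient on C4. C4 should also offer the most open approach. The forecaster argued that C2 meeting C9 would press two substituted carbons against each other. The forecaster expected that the substituted carbon at nitrogen path would have the lower barrier.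

Energies are given in electronic energy at ωB97M-V/def2-TZVP//B3LYP-D3(BJ)/def2-SVP in the gas phase and a barrier is counted from the separated molecules, unless something else is named. The blind forecast that the substituted carbon at nitrogen path would have the lower barrier does not hold: the barrier in electronic energy above the separated molecules at ωB97M-V/def2-TZVP//B3LYP-D3(BJ)/def2-SVP in the gas phase on the substituted carbon at nitrogen path, 14.7 kcal/mol, and that on the substituted carbon at carbon path, 14.1 kcal/mol, are about the same.

Next question: how far have the forming bonds come at each transition state? By bond order is meant the Wiberg bond order in the IAO basis, at B3LYP-D3(BJ)/def2-SVP. Take the substituted carbon at carbon path: C2-C9 has covered 29% of the way to its product bond order at the transition state of the substituted carbon at carbon path, and N1-C4 has covered 26% of the way to its product bond order. This path shows a synchronicity of 0.93 at the transition state of the substituted carbon at carbon path. Now over to the substituted carbon at nitrogen path: C2-C4 has covered 30% of the way to its product bond order at the transition state of the substituted carbon at nitrogen path, and N1-C9 has covered 23% of the way to its product bond order. Its saddle point comes with a synchronicity of 0.88 at the transition state of the substituted carbon at nitrogen path.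

Setting the two barriers next to each other, the barrier in electronic energy above the separated molecules at ωB97M-V/def2-TZVP//B3LYP-D3(BJ)/def2-SVP in the gas phase of the substituted carbon at carbon path and that of the substituted carbon at nitrogen path lie 0.6 kcal/mol apart, which counts as about the same. The substituted carbon at carbon path and the substituted carbon at nitrogen path lie too close to name a winner.

What about the two saddle points as structures? Side by side, the mean share of their change in bond order that the two forming bonds have made at the transition state of the substituted carbon at nitrogen path, 27%, and that at the transition state of the substituted carbon at carbon path, 27%, are about the same. As for their place on the way from reactants to products, the transition state is early in both paths.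

Then the products. For the two ring compounds, the reaction energy in electronic energy between the separate, relaxed molecules of the two sides at ωB97M-V/def2-TZVP//B3LYP-D3(BJ)/def2-SVP in the gas phase on the substituted carbon at nitrogen path, -54.6 kcal/mol, is higher than that on the substituted carbon at carbon path, -57.1 kcal/mol. A last look at the two saddle points: the barrier in electronic energy above the separated molecules at B3LYP-D3(BJ)/def2-SVP in the gas phase on the substituted carbon at nitrogen path, 11.4 kcal/mol, is higher than that on the substituted carbon at carbon path, 9.9 kcal/mol.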